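`CC(=O)O/[CH:9]=[CH:3]/[CH:7]=[CH2:4].c1cc(C[CH:8]=[O:5])co1`

What is the barrier of this step, and which number does that word stand for? The diene end C9 carries an acetoxy group through its oxygen, and the other diene end C4 is a methylene end. The aldehyde carbon C8 carries a methylene group bound to a furan ring, and O5 is its carbonyl oxygen. As drawn, the reaction is `CC(=O)O/[CH:9]=[CH:3]/[CH:7]=[CH2:4].c1cc(C[CH:8]=[O:5])co1>>CC(=O)O[C@@H:9]1[CH:3]=[CH:7][CH2:4][O:5][C@@H:8]1Cc1ccoc1`. As drawn, from left to right, this step is a hetero-Diels-Alder reaction of a diene with a heterodienophile.

C9-C8 and C4-O5 are new bonds, and they close a six-membered ring. C3-C7 rises to a double bond, while C9-C3, C7-C4 and C8-O5 each drop to a single bond. The transition state is endo, and its reacting atoms form a ring of six.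

From these structures the forecaster reasoned that the aldehyde was an ordinary alkyl aldehyde, not strongly activated, with no acid present to coordinate its oxygen. The forecaster judged such an uncatalysed carbonyl addition demanding, and it expected the barrier to include the cost of twisting the diene into its reactive shape. The forecaster reasoned that a carbon-oxygen and a carbon-carbon sigma bond would replace a strong carbonyl pi bond and an alkene pi bond. It expected this exchange to release energy moderately and to be less favourable than an all-carbon cycloaddition.

Here the level is ωB97M-V/def2-TZVP//B3LYP-D3(BJ)/def2-SVP in the gas phase, energies are told in electronic energy and a barrier is measured from the separated molecules, save where something else is named. The calculation gives a 24.2 kcal/mol barrier at ωB97M-V/def2-TZVP//B3LYP-D3(BJ)/def2-SVP in the gas phase, in electronic energy, above the separated molecules. The blind forecast of 28.0 kcal/mol for the barrier in electronic energy above the separated molecules at ωB97M-V/def2-TZVP//B3LYP-D3(BJ)/def2-SVP in the gas phase lies 3.8 kcal/mol over the calculated value.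

The same saddle point can be counted in other kinds of energy. With zero-point energy it stands at a 26.6 kcal/mol barrier at ωB97M-V/def2-TZVP//B3LYP-D3(BJ)/def2-SVP in the gas phase, in electronic energy with zero-point energy, above the separated molecules. Enthalpy comes next, with a 25.3 kcal/mol barrier at ωB97M-V/def2-TZVP//B3LYP-D3(BJ)/def2-SVP in the gas phase, in enthalpy, above the separated molecules. Free energy brings a 41.7 kcal/mol barrier at ωB97M-V/def2-TZVP//B3LYP-D3(BJ)/def2-SVP in the gas phase, in free energy (harmonic, 1 atm), above the separated molecules.

The treatment of low modes after Grimme gives each vibration an entropy between that of a harmonic oscillator and that of a free rotor, closer to the rotor the softer the vibration, while zero-point energy and enthalpy stay harmonic. That treatment yields a 41.9 kcal/mol barrier at ωB97M-V/def2-TZVP//B3LYP-D3(BJ)/def2-SVP in the gas phase, in free energy (low modes after Grimme, 1 atm), above the separated molecules. On the other standard state, the harmonic treatment comes to a 39.8 kcal/mol barrier at ωB97M-V/def2-TZVP//B3LYP-D3(BJ)/def2-SVP in the gas phase, in free energy (harmonic, 1 M), above the separated molecules.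

The level of theory can be varied on unchanged geometries. With the saddle point and the minima on both sides kept as optimised at B3LYP-D3(BJ)/def2-SVP, the barrier in electronic energy above the separated molecules in the gas phase comes to 17.7 kcal/mol at B3LYP-D3(BJ)/def2-SVP, 17.1 kcal/mol at B3LYP-D3(BJ)/6-31G(d), 22.5 kcal/mol at M06-2X/6-311+G(d,p), 26.2 kcal/mol at ωB97X-D/def2-TZVP and 24.2 kcal/mol at ωB97M-V/def2-TZVP.

The last thing varied is the medium around the molecules. At B3LYP-D3(BJ)/def2-SVP, in electronic energy, the SMD (solvation model based on density) continuum model of acetonitrile in place of the gas phase raises the barrier, counted from the separated molecules, by 1.8 kcal/mol.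

The step leads on to the product. The path has a -22.5 kcal/mol reaction energy at ωB97M-V/def2-TZVP//B3LYP-D3(BJ)/def2-SVP in the gas phase, in electronic energy, between the minima at the two ends of the path. The separate molecules show a -27.9 kcal/mol reaction energy at ωB97M-V/def2-TZVP//B3LYP-D3(BJ)/def2-SVP in the gas phase, in electronic energy, between the separate, relaxed molecules of the two sides. The blind forecast of -20.0 kcal/mol for the reaction energy in electronic energy between the separate, relaxed molecules of the two sides at ωB97M-V/def2-TZVP//B3LYP-D3(BJ)/def2-SVP in the gas phase lies 7.9 kcal/mol over the calculated value.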